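Groups at the reacting atoms, read off the drawing of `[CH:2]#[N+:5][CH2-:9].CC(C)(C)C[C:1]#[CH:3]>>CC(C)(C)C[C:1]1=[CH:3][CH:2]=[N:5][CH2:9]1`: C1 bears a methylene that carries a tert-butyl group, C3 bears one hydrogen, C2 bears one hydrogen, and C9 bears two hydrogens. As drawn, from left to right, this step is a 1,3-dipolar cycloaddition of a nitrile ylide to an alkyne. On the left, `[CH:2]#[N+:5][CH2-:9]` is the ylide, a chain of three heavy atoms: C2 is triply bonded to N5, N5 carries the formal positive charge and is singly bonded to C9, and C9 carries the formal negative charge. Its partner, `[CH:3]#[C:1]CC(C)(C)C`, is a terminal alkyne, with the triple bond C3-C1 at the end of the chain. The right side, `CC(C)(C)C[C:1]1=[CH:3][CH:2]=[N:5][CH2:9]1`, is one neutral molecule built on a five-membered ring of four carbons and one nitrogen. Two bonds form: C2-C3 joins the ylide's carbon end with one hydrogen to the terminal alkyne carbon, and C9-C1 joins its methylene end to the substituted alkyne carbon. No bond breaks as drawn. On the product side, C3-C1 is a double bond, and the ylide's carbon-nitrogen triple bond is a double bond too. The formal charges on N5 and C9 are gone, and C9 is a ring methylene between N5 and C1. The energies are electronic, in the gas phase; reaction energies are differences between the separate, relaxed molecules of the two sides; one set of geometries, optimised at B3LYP-D3(BJ)/def2-SVP, serves both levels. For this step the calculation gives a reaction energy of -91.2 kcal/mol at B3LYP-D3(BJ)/def2-SVP and of -85.7 kcal/mol at B3LYP-D3(BJ)/def2-TZVP; that is a shift of +5.5 kcal/mol. Among the 296 steps counted for this class, the median shift is +5.6 kcal/mol and eight of ten fall between +5.1 kcal/mol and +6.4 kcal/mol; among those counted, this step lies inside that span. On a further step of the class, its reaction energy at B3LYP-D3(BJ)/def2-SVP plus 5.6 kcal/mol stands for the one at B3LYP-D3(BJ)/def2-TZVP, allowing 0.8 kcal/mol (how far that span reaches from its median); the margin tells how well the one level can stand in for the other in this class, not how accurate either is. Applied to this step, the rule turns -91.2 kcal/mol into -85.6 kcal/mol (plus 5.6 kcal/mol), where B3LYP-D3(BJ)/def2-TZVP gives -85.7 kcal/mol; the two values lie 0.1 kcal/mol apart, inside the margin.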